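Which bonds have to be made and broken in `C[C@@]1(S(C)(=O)=O)C[C@H:4]2[C:1](=O)[O:8][C@@H:6]1[CH:2]=[CH:3]2>>O=[C:1]=[O:8].C[C@@]1(S(C)(=O)=O)C[CH:4]=[CH:3][CH:2]=[CH:6]1`, and what barrier does the step have?

Two bonds have to break, C4-C1 and C6-O8, and the double bonds to be made arise between atoms that are already joined. As drawn, from left to right, this step is a retro-Diels-Alder loss of carbon dioxide from the bicyclic adduct of a 2-pyrone and an alkene.

The reactant is built on a six-membered carbon ring whose bridgeheads, C4 and C6, are spanned by a two-atom lactone bridge of C1 and O8. C1 carries a carbonyl oxygen and is bonded to C4 and O8. C4 bears one hydrogen and is also bonded to C3 and a ring methylene group. C6 bears one hydrogen and is also bonded to C2 and a quaternary ring carbon, which holds a methyl group and a methylsulfonyl group and is joined to that methylene group. C2 and C3 each bear one hydrogen and share a double bond.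

O8-C1 rises to a double bond in the carbon dioxide that leaves. In the remaining ring, C4-C3 and C2-C6 each rise to a double bond, and C3-C2 drops to a single bond.

B3LYP-D3(BJ)/def2-SVP, gas phase, for energies, geometries and harmonic frequencies alike; in this class one molecule passes through the saddle point, and both barriers count from the reactant at its lowest located minimum. Vibrations keep half a quantum each even at absolute zero: the zero-point energy; its change on the way to the saddle point goes into the barrier. This step's barrier is 31.3 kcal/mol in electronic energy and 28.6 kcal/mol with zero-point energy: a correction of -2.7 kcal/mol. Four in five corrections among 413 counted steps of this class fall between -2.7 kcal/mol and -2.4 kcal/mol; the median is -2.6 kcal/mol; the step told here lies at the lower end of that range. An estimate for a further step of the class: its electronic barrier with 2.6 kcal/mol taken off, give or take 0.2 kcal/mol; at least four counted steps in five bear that out. On this step the rule predicts 28.7 kcal/mol, the calculation finds 28.6 kcal/mol, 0.1 kcal/mol away, inside the margin. On the same geometries the more reliable ωB97M-V/def2-TZVP gives this step an electronic barrier of 39.0 kcal/mol.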